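Study notes, one step to keep: `C(C)(C)(C)OC(NCC[N:7](CCC[CH2:8][Br:6])CC1=C(C(c2ccccc2C1=O)=O)O)=O>>O(C(C)(C)C)C(=O)NCC[N+:7]1(CCC[CH2:8]1)CC1C(c2ccccc2C(C=1O)=O)=O.[Br-:6]`.

The forecaster's first thought on seeing these structures was that a neutral molecule would come apart into a separated cation and anion, with nothing in the gas phase to solvate the developing charge. The step is a displacement of bromide by an amine of the same chain, which closes a ring. The forecaster reasoned that N7 would attack C8 from the back and expel bromide. The forecaster argued that this unsolvated charge separation should push the barrier up. It thought the nitrogen would be somewhat deactivated, since the quinone methylene substituent should pull density from the lone pair. The forecaster also expected the acidic hydroxyl hydrogen to make a weak contact with that lone pair in the reactant. Giving up that contact should raise the barrier further.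

The forecaster pictured the carbamate hydrogen on nitrogen and possibly the hydroxyl group as donors to the departing bromide. Those contacts should stabilize the growing negative charge, and they should lower the barrier compared with a bare quaternization. The forecaster inferred one figure for the barrier from these opposing effects. The carbon-bromine bond should be strongly stretched at the saddle point, given the charge-separating character. The forecaster expected the forming nitrogen-carbon bond there to be clearly longer than its final length.

Behind energies and structures stands OrbMol v2, a neural network potential. For these notes, gas-phase electronic energy is meant, measured from the minimum at the start of the path.

Height first. The calculation shows a barrier that comes to 23.1 kcal/mol; the blind guess of 24.0 kcal/mol for the barrier came out 0.9 kcal/mol too high. The step as a whole carries a reaction energy that comes to 0.8 kcal/mol between the two end minima, the products staying together as an ion pair. The barrier rests on one initial conformer.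

Now the two changing bonds. For what follows, Wiberg bond orders were taken from GFN2-xTB. The two bonds carry an N7-C8 bond order of 0.32 at the saddle and a C8-Br6 bond order of 0.53.

On to lengths, with the ring bond. The computed geometry gives N7-C8 measuring 1.54 Å at the product end. Set beside that stands an N7-C8 distance of 2.08 Å at the transition state; the forecast of 2.08 Å for N7-C8 came out right to the printed digit.

Then the leaving group. The computed structure shows a C8-Br6 separation of 1.96 Å at the start of the path. Against that stands a C8-Br6 distance of 2.47 Å at the saddle; the guess of 2.50 Å for C8-Br6 proved 0.03 Å too long. The potential was trained to match ωB97M-V with def2-TZVPD. The uphill reaction energy belongs to the gas phase. A polar solvent stabilises the ammonium and bromide ions, and there such a ring closure runs downhill.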